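Let us take this case together. What could the forecaster see? It had the structures and the bonds that change, and it had no number from the calculation. You have the same drawing here: `[C:8](C)([CH3:4])(C)[O:3][C:6](=[O:7])N([C@@H](C1CC1)C)c1c2ccc(cc2ncc1C#N)-c1ccc(S(=O)(C)=O)cc1>>N#Cc1c(c2c(cc(-c3ccc(cc3)S(=O)(C)=O)cc2)nc1)N([C:6](=[O:3])[OH:7])[C@@H](C1CC1)C.[CH2:4]=[C:8](C)C`. This is a loss of isobutene from a tert-butyl carbamate.

Read the labels with me. In the reactant C6 carries the carbonyl oxygen O7 and the oxygen O3, and O3 is bonded to C8, which bears three methyl groups. C4 is one of those methyl carbons, and H4 is one of its hydrogens. Which bonds must change? O7-H4 forms, O3-C8 breaks and C4-H4 breaks. In the products C6-O7 becomes a single bond, C6-O3 turns into a double bond and C8-C4 becomes a double bond.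

How would the barrier look from the drawing alone? The forecaster reasoned that the bond from O3 to C8 should stretch well ahead of the hydrogen transfer. That stretch would leave a tertiary carbocation-like centre at C8 beside a carboxylate-like unit. The forecaster argued that the three alkyl groups at C8 would stabilise the charge. It thought that the nitrogen lone pair would donate into the carbonyl and make O7 more basic. The electron-poor cyano-substituted quinoline ring should weaken that donation somewhat. The forecaster judged that these effects would roughly cancel. Separating charge in the gas phase should be costly. The forecaster expected a barrier typical of a tert-butyl ester or carbamate in the gas phase.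

And where should H4 sit? The forecaster expected H4 near the middle. A strongly basic oxygen at O7 should pull on a methyl group acidified by the cationic centre. The forecaster concluded that C4-H4 and O7-H4 would be similar in length, with the proton roughly shared between them.

What does the calculation say? Behind energies and geometries stands OrbMol v2, a neural network potential. The potential was built to copy ωB97M-V/def2-TZVPD. A small network trained on like steps at the potential's target DFT level corrected the electronic energies. Barriers count from the minimum on the reactant side, as gas-phase electronic energy.

How high is the climb? The computation yields a barrier that comes to 39.4 kcal/mol. The blind guess of 40.0 kcal/mol for the barrier lay 0.6 kcal/mol too high. Across the step you also have a 9.9 kcal/mol reaction energy between the path's two minima, the products staying together as one complex. The barrier belongs to a single initial conformer.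

Now turn to the bonds. The bond orders are Wiberg values, by GFN2-xTB. Begin with the bond at C8, where the optimised structures have O3-C8 measuring 1.47 Å in the path's first minimum and O3-C8 at 2.23 Å in the transition structure. That bond carries a bond order of 0.19 for O3-C8. Around C6 you find a bond order of 1.36 for C6-O7 and a bond order of 1.44 for C6-O3. Between the two carbons of the alkene you find a bond order of 1.35 for C8-C4.

Now the hydrogen. On the carbon side the saddle point carries a bond order of 0.57 for C4-H4. The computed lengths there are C4-H4 at 1.09 Å at the path's start and C4-H4 at 1.23 Å at the saddle point. The guess of 1.30 Å for C4-H4 came out 0.07 Å too long. On the oxygen side the saddle point carries a bond order of 0.25 for O7-H4. The computed lengths there are O7-H4 at 0.98 Å at the path's product end and O7-H4 at 1.43 Å at the saddle. The guess of 1.32 Å for O7-H4 proved 0.11 Å too short. The electronic energies hold no zero-point energy, and a hydrogen moves in this step.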